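`CC[C:1]#[N+:3][O-:7].O=C1C=C(Cl)C(=O)[CH:2]=[CH:8]1`

Two new bonds have to be made in this step, C1-C8 and O7-C2, and no bond of the drawn structures is broken outright. The partners are `CC[C:1]#[N+:3][O-:7]`, in which C1, N3 and O7 stand in a row, and `O=C1C=C(Cl)C(=O)[CH:2]=[CH:8]1`, whose C2 and C8 are joined by the ring double bond that carries no chlorine. As the ring closes, C8-C2 drops to a single bond, C1-N3 drops from a triple to a double bond, and the product is `CC[C:1]1=[N:3][O:7][C@@H:2]2C(=O)C(Cl)=CC(=O)[C@H:8]12`. At the saddle point the reacting atoms form a ring of five atoms. How high does this saddle point lie, and how does the answer depend on what kind of number is asked for?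

A convention is needed at this point: what follows is electronic energy at ωB97M-V/def2-TZVP on geometries from B3LYP-D3(BJ)/def2-SVP in the gas phase wherever nothing else is named, with each barrier counted from the separated molecules. On that footing the calculation gives a 6.8 kcal/mol barrier in electronic energy above the separated molecules at ωB97M-V/def2-TZVP//B3LYP-D3(BJ)/def2-SVP in the gas phase.

The kind of energy is varied next, with everything else kept. With the vibrational ground state included, the same saddle point shows a 7.7 kcal/mol barrier in electronic energy with zero-point energy above the separated molecules at ωB97M-V/def2-TZVP//B3LYP-D3(BJ)/def2-SVP in the gas phase. The thermal step beyond that leads to a 7.2 kcal/mol barrier in enthalpy above the separated molecules at ωB97M-V/def2-TZVP//B3LYP-D3(BJ)/def2-SVP in the gas phase. What does the free energy do to a step that joins two molecules? The computed answer is that going from electronic energy to free energy (harmonic, 1 atm) at B3LYP-D3(BJ)/def2-SVP in the gas phase raises the barrier, counted from the separated molecules, by 14.1 kcal/mol, and the resulting value is a 20.9 kcal/mol barrier in free energy (harmonic, 1 atm) above the separated molecules at ωB97M-V/def2-TZVP//B3LYP-D3(BJ)/def2-SVP in the gas phase. The soft vibrations can be handled differently. In the treatment after Grimme, the entropy of each vibration is placed between that of a harmonic oscillator and that of a free rotor, closer to the rotor the softer the vibration, while zero-point energy and enthalpy remain harmonic. With it one obtains a 21.7 kcal/mol barrier in free energy (low modes after Grimme, 1 atm) above the separated molecules at ωB97M-V/def2-TZVP//B3LYP-D3(BJ)/def2-SVP in the gas phase. Changing the standard state as well yields a 19.8 kcal/mol barrier in free energy (low modes after Grimme, 1 M) above the separated molecules at ωB97M-V/def2-TZVP//B3LYP-D3(BJ)/def2-SVP in the gas phase.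

The level of theory is the remaining variable, and here the geometries stay fixed: with the saddle point and the minima on both sides kept as optimised at B3LYP-D3(BJ)/def2-SVP, the barrier in electronic energy above the separated molecules in the gas phase comes to 1.9 kcal/mol at B3LYP-D3(BJ)/def2-SVP, 0.8 kcal/mol at B3LYP-D3(BJ)/6-31G(d), 7.7 kcal/mol at M06-2X/6-311+G(d,p), 5.6 kcal/mol at ωB97X-D/def2-SVP and 6.8 kcal/mol at ωB97M-V/def2-TZVP. Set against the level of the geometry itself, going from B3LYP-D3(BJ)/def2-SVP to B3LYP-D3(BJ)/6-31G(d)//B3LYP-D3(BJ)/def2-SVP, in electronic energy in the gas phase, lowers the barrier, counted from the separated molecules, by 1.1 kcal/mol. For the two other functionals for which such a shift is available, going from B3LYP-D3(BJ)/def2-SVP to ωB97X-D/def2-SVP//B3LYP-D3(BJ)/def2-SVP, in electronic energy in the gas phase, raises the barrier, counted from the separated molecules, by 3.7 kcal/mol, and going from B3LYP-D3(BJ)/def2-SVP to M06-2X/6-311+G(d,p)//B3LYP-D3(BJ)/def2-SVP, in electronic energy in the gas phase, raises the barrier, counted from the separated molecules, by 5.8 kcal/mol.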